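What sits on and next to the reacting atoms in `O=[S@:9](c1cccc(Cl)c1)[O:3][CH2:5][CH:1]=[CH2:2]>>O=[S@@:9](c1cccc(Cl)c1)([CH2:2][CH:1]=[CH2:5])=[O:3]`? S9 carries an oxo oxygen, a chlorophenyl ring with its chlorine meta to the sulfur, and O3. O3 carries the methylene carbon C5. C5 is joined to C1, which bears one hydrogen, and C1 is doubly bonded to the methylene end C2. The allyl chain carries hydrogens alone.

The step drawn here, read from left to right, is a [2,3] rearrangement of an allyl sulfinate to an allyl sulfone.

Which bonds change between the labelled atoms? C5-O3 breaks and C2-S9 forms. C2-C1 drops to a single bond. C1-C5 rises to a double bond, and O3-S9 rises to a double bond.

What do the reacting atoms form at the saddle point? They form a ring of five atoms: S9, O3, C5, C1 and C2.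

What stands at these atoms in the product? S9 holds the chlorophenyl ring, C2, O3 and the oxo oxygen, with both oxygens doubly bonded. C2 is a methylene carbon between S9 and C1, and C5 is the methylene end of the new alkene.

As its zero a barrier has the reactant at its lowest located minimum; nothing was optimised in a solvent model: the gas-phase geometries are kept, and the energy in such a model is computed on them as they are; one level serves throughout, B3LYP-D3(BJ)/def2-SVP, and the energies are electronic.

For this step the calculation gives a barrier of 36.4 kcal/mol in the gas phase and of 34.9 kcal/mol in a conductor-like polarizable continuum model of toluene; that makes a shift of -1.5 kcal/mol.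

Across the 96 steps counted in this class, the same change of medium shifts the barrier by -1.7 kcal/mol in the median, and by -2.4 kcal/mol to -1.4 kcal/mol in eight of ten; this step is one of the counted; it lies within that span.

When a further step of the class is taken up, to get the barrier in the conductor-like model of toluene, take 1.7 kcal/mol off the one in the gas phase, the margin being 0.7 kcal/mol, the farthest that the span runs from its median; the margin tells how well the one medium's barrier can stand in for the other's, nothing on the continuum model's accuracy.

Taking this step as the case, 36.4 kcal/mol less 1.7 kcal/mol is 34.7 kcal/mol; computed in the conductor-like model of toluene, the barrier is 34.9 kcal/mol, and that leaves 0.2 kcal/mol, inside the margin; had nothing been taken off, 1.5 kcal/mol would lie between the two.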